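Student: What happens to the molecule in this step, and what barrier do I keep for a further step of its kind?

Tutor: Begin with the groups on the reacting carbons, as drawn: `C[C@H:4]([OH:9])[CH:6](O)[OH:1]>>C[C@@H:4]([OH:1])[CH:6](O)[OH:9]`. Two carbon-oxygen bonds form and two carbon-oxygen bonds break: this step and the other members of its class, steps that start from one molecule, taken from two public data sets and computed anew, share this pattern of bonds. For the class it counts which bonds change and which of them share an atom, nothing else in the molecule; no member has more than 9 non-hydrogen atoms.

The reactant is a chain of three carbons that carries three hydroxyl groups. C4 is the middle carbon. It bears the methyl group, one hydrogen and the hydroxyl group of O9, and the drawing gives it a stereo mark. C6 is the end carbon, bonded to C4. It bears one hydrogen and two hydroxyl groups: that of O1 and a second one with no label. C6 has no stereo mark. O1 and O9 are not bonded to each other, and each stands on a different carbon.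

In this step C6-O1 breaks and C4-O9 breaks, while C6-O9 forms and C4-O1 forms. At the saddle point C4, C6, O1 and O9 form a ring of four atoms. O1 and O9 are hydroxyl oxygens on both sides of the arrow, each with its own hydrogen.

The product has the hydroxyl group of O1 on C4, beside the methyl group, and the hydroxyl group of O9 on C6, beside the unlabelled hydroxyl group. Its plain drawing carries the opposite stereo mark at C4: product and reactant are mirror images.

In this class one molecule passes through the saddle point; level, geometries and harmonic frequencies: B3LYP-D3(BJ)/def2-SVP; an ideal gas, 298.15 K, 1 atm; barriers count from the minimum at the reactant end of the path. To the electronic barrier are added the changes in zero-point energy and thermal enthalpy and the entropy term, which is minus the temperature times the change in entropy. This step's barrier is 88.3 kcal/mol in electronic energy and 84.8 kcal/mol in free energy: a correction of -3.5 kcal/mol. Taken alone the entropy term amounts to -0.3 kcal/mol; with one molecule, translation is kept and rotation nearly so, and what changes is vibration. Counted over 127 of the class's steps, the correction has a median of -3.5 kcal/mol; the middle four fifths reach from -4.9 kcal/mol to -2.6 kcal/mol; the step told here lies inside that range. A margin of 1.4 kcal/mol around the electronic barrier less 3.5 kcal/mol took in at least four in five of these steps: keep it for a further step. Here: 84.8 kcal/mol with the median correction, 84.8 kcal/mol by the calculation: 0.0 kcal/mol apart, inside the margin.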